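Which bonds change in `N#CC[N:6]=[N+:1]=[N-:7].CC(=O)c1ccc(C[C:2]#[CH:4])cc1>>CC(=O)c1ccc(C[c:2]2[n:6](CC#N)[n:1][n:7][cH:4]2)cc1`, and how high is the barrier to that change?

Two bonds have to be made, N6-C2 and N7-C4. The step drawn here, read from left to right, is a 1,3-dipolar cycloaddition of an azide to an alkyne. No bond has to be broken outright: N6-N1, N1-N7 and C2-C4 keep their atoms and are drawn with a new order in the product. Take the azide, `N#CC[N:6]=[N+:1]=[N-:7]`. Its three nitrogens form the chain N6, N1, N7, drawn with two double bonds, with a formal positive charge on N1 and a formal negative charge on N7. N6 also carries a methylene group, and that methylene bears the cyano group. Now the alkyne, `[CH:4]#[C:2]Cc1ccc(C(C)=O)cc1`. C2 and C4 share the triple bond at the end of the chain, and C4 carries one hydrogen. C2 carries a methylene group joined to a benzene ring, and an acetyl group stands on that ring at the position opposite the methylene. The two ends of the azide meet the two alkyne carbons in one definite sense: N6, the nitrogen with the substituent, joins C2, the carbon with the substituent, and N7 joins C4. New in the product, `CC(=O)c1ccc(C[c:2]2[cH:4][n:7][n:1][n:6]2CC#N)cc1`, is a five-membered ring of three nitrogens and two carbons. N6 and C2 are neighbours in that ring, each bearing its methylene group, and C4 bears the hydrogen.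

Barriers from the complex of the two partners, in electronic energy, in the gas phase, on geometries optimised at B3LYP-D3(BJ)/def2-SVP. Between B3LYP-D3(BJ)/def2-SVP and B3LYP-D3(BJ)/def2-TZVP this step's barrier moves by +2.5 kcal/mol: from 18.7 kcal/mol to 21.2 kcal/mol. The median move among 93 steps of its class computed alike is +1.9 kcal/mol; eight of ten of those steps lie between +1.3 kcal/mol and +2.4 kcal/mol: this step lies over the upper end of that span. The barrier at B3LYP-D3(BJ)/def2-TZVP of a next step computed alike is estimated by its barrier at B3LYP-D3(BJ)/def2-SVP with the class's median added, give or take 0.6 kcal/mol: eight of ten or more of the steps counted came within the allowance. Left as it stands, this step's 18.7 kcal/mol at B3LYP-D3(BJ)/def2-SVP lies 2.5 kcal/mol from its barrier at B3LYP-D3(BJ)/def2-TZVP; once the median is added the distance is 0.6 kcal/mol (the sum: 20.6 kcal/mol): within the allowance; the allowance is the greater distance from the median to an end of the span, so a step past the end nearer the median may still lie within it. This step is one of the 93 steps counted.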